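Which bonds are made and broken in the step `C1C[C:8]([CH3:4])=[C:7]([CH-:9][N+:6]#[C:10]C2CC2)C1>>C1C[C:8](=[CH2:4])/[C:7](=[CH:9]\[N:6]=[CH:10]\C2CC2)C1`, and what stands at its reacting atoms? The bond H4-C10 forms and the bond H4-C4 breaks. The step drawn here, read from left to right, is a [1,6] shift of hydrogen from a methyl group, cis to the dipole on the far carbon of the vinyl group, to the nitrile carbon of a C-vinyl nitrile ylide, giving a 2-azatriene. The reactant is a neutral molecule with two formal charges: a negative one on C9, which bears one hydrogen, and a positive one on N6. N6 is triply bonded to C10, and C10 carries a cyclopropyl group and no hydrogen. C9 is bonded to C7, a member of a five-membered carbocycle, and C7 is doubly bonded to its ring neighbour C8, which bears the methyl carbon C4. H4 passes from C4 to C10. C4-C8 rises to a double bond, and C4 becomes a methylene end on the ring. C8-C7 drops to a single bond. C7-C9 rises to a double bond. N6 and C10 are drawn doubly bonded in the product, where C10 carries the former H4 beside the cyclopropyl group, and neither N6 nor C9 bears a formal charge there. A solvent model enters by single points alone, on the geometries optimised in the gas phase; each barrier stands above the reactant at its lowest located minimum; the barriers told here are electronic energies, all at B3LYP-D3(BJ)/def2-SVP. This step has a barrier of 15.1 kcal/mol in the gas phase and one of 15.8 kcal/mol in a conductor-like polarizable continuum model of toluene, and the shift is +0.7 kcal/mol. Across the 166 steps counted in this class, the same change of medium shifts the barrier by +0.6 kcal/mol in the median, and by +0.4 kcal/mol to +0.8 kcal/mol in eight of ten; this step belongs to those counted and lies within that span. Turning to a further step of this class, the barrier in the gas phase plus 0.6 kcal/mol serves as the estimate of the one in the conductor-like model of toluene; that estimate has a margin of 0.2 kcal/mol, the span's greatest distance from the median; such a margin leaves the continuum model's own error aside. For the step at hand, 15.1 kcal/mol plus 0.6 kcal/mol gives 15.7 kcal/mol; the barrier computed in the conductor-like model of toluene is 15.8 kcal/mol, and that leaves 0.1 kcal/mol, inside the margin; the barrier in the gas phase, left as it is, lies 0.7 kcal/mol from the value computed in the conductor-like model of toluene.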